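In `CC(=O)[N-:7]/[N+:3](C)=[N:9]/C.C[C:8](CC#N)=[CH2:6]>>CC(=O)[N:7]1[N:3](C)[N:9](C)[C@@:8](C)(CC#N)[CH2:6]1` the bonds to be made are N9-C8 and N7-C6. No bond has to break outright: N9-N3 drops to a single bond, and C8-C6 drops to a single bond. In the azimine `C/[N:9]=[N+:3](\C)[N-:7]C(C)=O`, N7 carries the acetyl group and the formal negative charge, N3 carries a methyl group and the formal positive charge, and N9 carries the other methyl group. In the alkene `[CH2:6]=[C:8](C)CC#N`, C6 is the methylene end, and C8 bears a methyl group and the cyanomethyl chain.

As drawn, from left to right, this step is a 1,3-dipolar cycloaddition of an azimine to an alkene.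

What do the drawn structures give as the new ring? In the product `CC(=O)[N:7]1[CH2:6][C@:8](C)(CC#N)[N:9](C)[N:3]1C`, N7, N3, N9, C8 and C6 form a ring of five atoms.

Where does the path come from? The saddle point and the minima on both sides were optimised at B3LYP-D3(BJ)/def2-SVP in the gas phase, and the transition state has the endo shape. Three questions remain open. How high is the barrier at the level of those geometries? What do other levels give for the same saddle point? How far does each of them stand from the geometry's own level?

Energies are given in electronic energy at B3LYP-D3(BJ)/def2-SVP in the gas phase, unless something else is named, and a barrier is counted from the separated molecules. The saddle point of this step carries a barrier of 5.7 kcal/mol in electronic energy above the separated molecules at B3LYP-D3(BJ)/def2-SVP in the gas phase.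

What do single points on these geometries give for the barrier? Taken level by level, they open with a barrier of 16.7 kcal/mol in electronic energy above the separated molecules at B3LYP/6-31G(d)//B3LYP-D3(BJ)/def2-SVP in the gas phase. Next comes a barrier of 10.7 kcal/mol in electronic energy above the separated molecules at M06-2X/6-311+G(d,p)//B3LYP-D3(BJ)/def2-SVP in the gas phase. Then there is a barrier of 10.5 kcal/mol in electronic energy above the separated molecules at PBE0-D3(BJ)/def2-TZVP//B3LYP-D3(BJ)/def2-SVP in the gas phase. The fourth single point has a barrier of 14.2 kcal/mol in electronic energy above the separated molecules at ωB97X-D/def2-TZVP//B3LYP-D3(BJ)/def2-SVP in the gas phase.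

What about the two ends of the step, the reactants and the product? The calculation has a reaction energy in electronic energy between the separate, relaxed molecules of the two sides at B3LYP-D3(BJ)/def2-SVP in the gas phase that comes to -47.1 kcal/mol. The single points open with a reaction energy in electronic energy between the separate, relaxed molecules of the two sides at B3LYP/6-31G(d)//B3LYP-D3(BJ)/def2-SVP in the gas phase that comes to -34.0 kcal/mol. Next comes a reaction energy in electronic energy between the separate, relaxed molecules of the two sides at M06-2X/6-311+G(d,p)//B3LYP-D3(BJ)/def2-SVP in the gas phase that comes to -49.9 kcal/mol. Then there is a reaction energy in electronic energy between the separate, relaxed molecules of the two sides at PBE0-D3(BJ)/def2-TZVP//B3LYP-D3(BJ)/def2-SVP in the gas phase that comes to -45.7 kcal/mol. The fourth has a reaction energy in electronic energy between the separate, relaxed molecules of the two sides at ωB97X-D/def2-TZVP//B3LYP-D3(BJ)/def2-SVP in the gas phase that comes to -46.4 kcal/mol.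

How far, then, does each barrier stand from that of the geometry's own level? In the same order, set against B3LYP-D3(BJ)/def2-SVP, B3LYP/6-31G(d)//B3LYP-D3(BJ)/def2-SVP raises the barrier, counted from the separated molecules, by 11.0 kcal/mol, both in electronic energy in the gas phase. Next, set against B3LYP-D3(BJ)/def2-SVP, M06-2X/6-311+G(d,p)//B3LYP-D3(BJ)/def2-SVP raises the barrier, counted from the separated molecules, by 5.0 kcal/mol, both in electronic energy in the gas phase. Then, set against B3LYP-D3(BJ)/def2-SVP, PBE0-D3(BJ)/def2-TZVP//B3LYP-D3(BJ)/def2-SVP raises the barrier, counted from the separated molecules, by 4.7 kcal/mol, both in electronic energy in the gas phase. Finally, set against B3LYP-D3(BJ)/def2-SVP, ωB97X-D/def2-TZVP//B3LYP-D3(BJ)/def2-SVP raises the barrier, counted from the separated molecules, by 8.5 kcal/mol, both in electronic energy in the gas phase.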